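What the forecaster could see was the pair of drawn structures, the list of bonds that change, the method and the medium; what it could not see was any energy, length or bond order. The reactant is `[H]/N=[C:7](\N)[N:5](O)N/[CH:4]=[N:3]\C` and the product is `[H]/N=[C:7](\N)[N:3](C)[C@H:4]1N[N:5]1O`. As drawn, the amidine carbon C7 stands on the hydroxylated nitrogen N5. N5 is linked through an unlabelled nitrogen to the imine carbon C4, and C4 is double-bonded to N3, which bears a methyl group. In the product C7 stands on N3, and C4, the unlabelled nitrogen and N5 make up a three-membered ring. To get there, N5-C7 breaks, C7-N3 forms and N5-C4 forms, while C4-N3 drops to a single bond.

The forecaster reasoned that the amidine group would keep the migrating carbon electrophilic and delocalised, so that the departing and the incoming nitrogen could share bonding to it in a bridged arrangement. The lone pair of the methylated imine nitrogen was expected to be what reaches for that carbon. In the forecaster's view the hydroxyl group should make its nitrogen a tolerable leaving group, but the forecaster thought it awkward that the same nitrogen would then have to attack the imine carbon as a nucleophile. It reasoned that closing a small ring and moving a carbon fragment along a chain in one step should demand distortion, with no charge separation expected to help, and that the barrier should be set accordingly. For the geometry, the forecaster pictured the migrating carbon about midway between its two nitrogen partners, with the old bond expected to be stretched and the new bond expected to be somewhat longer than the old one. The forecaster argued that the cost of the small ring would build up after the migration, so that the saddle point should look central.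

The calculation locates a saddle point in which the reacting atoms form a ring of four atoms, with a single imaginary frequency of 307i cm-1. The bond by which the amidine carbon arrives comes out as C7-N3 measuring 1.92 Å at the transition state. On this distance, the forecast of 2.10 Å for C7-N3 was 0.18 Å too long. The bond by which the same carbon departs appears as N5-C7 measuring 1.63 Å, against N5-C7 measuring 1.43 Å at the reactant end of the path. The blind forecast of 1.95 Å for N5-C7 at the transition state was 0.32 Å too long. The remaining new bond, the one that closes the three-membered ring, is found as N5-C4 measuring 1.45 Å, beside N5-C4 measuring 1.44 Å at the product end of the path.

How far each bond has come is a matter of bond orders; bond orders are Wiberg bond orders in the IAO basis and charges are IAO charges, at B3LYP-D3(BJ)/def2-SVP. By that count N5-C4 has covered 92% of the way to its product bond order at the transition state, whereas C7-N3 has covered 41% of the way to its product bond order and N5-C7 has covered 34% of the way to its product bond order. In the computed sequence, along the path C7-N3 lags behind N5-C4, and along the path N5-C4 changes before N5-C7. The forecaster's guess that the cost of the small ring would build up after the migration does not hold: the ring closes first. The motion at the saddle point is divided accordingly: C7-N3 makes up 87% of the stretching of the three forming and breaking bonds in the imaginary mode, and N5-C4 makes up 1% of the stretching of the three forming and breaking bonds in the imaginary mode. On average the three forming and breaking bonds stand at 56% of their change in bond order at the transition state. As to where the saddle point lies on the path, the blind forecast that the transition state would be central holds: the saddle point is central.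

There remains the energy, for which a convention is needed: barriers are counted from the minimum at the reactant end of the path; unless something else is named they are given in electronic energy, in the gas phase, at ωB97M-V/def2-TZVP//B3LYP-D3(BJ)/def2-SVP. The two ends of the path are separated by a reaction energy of 8.6 kcal/mol in electronic energy between the minima at the two ends of the path at ωB97M-V/def2-TZVP//B3LYP-D3(BJ)/def2-SVP in the gas phase. The climb to the four-membered saddle point is a barrier in electronic energy above the minimum at the reactant end of the path at ωB97M-V/def2-TZVP//B3LYP-D3(BJ)/def2-SVP in the gas phase that comes to 73.6 kcal/mol. Regarding that height, the blind forecast of 48.0 kcal/mol for the barrier in electronic energy above the minimum at the reactant end of the path at ωB97M-V/def2-TZVP//B3LYP-D3(BJ)/def2-SVP in the gas phase was 25.6 kcal/mol too low.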